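`c1ccc([N+:3](=[CH2:6])[O-:7])cc1.O=[N+]([O-])[CH:1]=[CH2:5]>>O=[N+]([O-])[C@@H:1]1[CH2:6][N:3](c2ccccc2)[O:7][CH2:5]1`

`c1ccc([N+:3](=[CH2:6])[O-:7])cc1.O=C[CH:1]=[CH2:5]>>O=C[C@@H:1]1[CH2:6][N:3](c2ccccc2)[O:7][CH2:5]1`

One class holds both reactions shown: taken from left to right as drawn, either one is a 1,3-dipolar cycloaddition of a nitrone to an alkene.

The same nitrone stands on the left-hand side of both reactions: N3 bears a phenyl ring and O7, and it is doubly bonded to the methylene carbon C6. Beside it, in the nitro member and in the formyl member alike, stands a terminal alkene with the double bond C1-C5, where C5 is the methylene end and C1 bears one hydrogen and the group that varies. The right-hand side of each reaction is a single molecule built on a saturated ring of five atoms, running C1, C6, N3, O7, C5 and back to C1. This ring has two bonds that the left-hand side lacks: C6-C1 and O7-C5. C6-N3 drops to a single bond, and C1-C5 drops to a single bond. As drawn, no pair of bonded atoms comes apart. The formal charges on N3 and O7 are gone from the right-hand side. The one changed group is a nitro group in the nitro member, attached through its nitrogen, and a formyl group in the formyl member, attached through its carbon. On both sides of each reaction it sits directly on C1, an atom whose bonds change.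

At neither level is a structure relaxed again: reactants and products stand as optimised at B3LYP-D3(BJ)/def2-SVP; lower means more negative or less positive, and a lower member is named only where the two differ by more than 1.0 kcal/mol; both reaction energies are defined alike: the difference between the separate, relaxed molecules of the two sides, with the left-hand side subtracted; only the level changes; the reaction energies stay electronic and in the gas phase.

The nitro member's reaction energy at B3LYP-D3(BJ)/def2-SVP amounts to -37.2 kcal/mol, the formyl member's to -32.6 kcal/mol: a difference of 4.6 kcal/mol, and the nitro member lies lower.

At B3LYP-D3(BJ)/def2-TZVP the nitro member shows a reaction energy of -29.0 kcal/mol, the formyl member one of -25.7 kcal/mol; the nitro member's reaction energy is the lower of the two, by 3.3 kcal/mol.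

On paper, the formyl member's reaction forwards and the nitro member's backwards add up to an exchange, whose energy is the formyl member's reaction energy less the nitro member's.

On going from B3LYP-D3(BJ)/def2-SVP to B3LYP-D3(BJ)/def2-TZVP the reaction energy of the nitro member shifts by +8.2 kcal/mol, the one of the formyl member by +6.9 kcal/mol: the difference goes from +4.6 kcal/mol to +3.3 kcal/mol, a change of 1.3 kcal/mol.

For this class the count runs over 542 pairs, which draw on 654 reactions: by size, reaction energies shift by 7.4 kcal/mol in the median and differences change by 0.6 kcal/mol; eight in ten differences change by no more than 1.2 kcal/mol; a lower member is named at B3LYP-D3(BJ)/def2-SVP in 389 pairs; at B3LYP-D3(BJ)/def2-TZVP that member stays lower in 358, gives way in none, and the call is too close in 31; this pair is one of the pairs counted for the class.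

For a pair of the class that was not counted, estimate the difference at B3LYP-D3(BJ)/def2-TZVP by the one at B3LYP-D3(BJ)/def2-SVP; eight times out of ten the two lie within 1.2 kcal/mol; the lower member stays the lower in 358 of 389 pairs that can be ranked; for a single reaction energy the median shift is 7.4 kcal/mol: at least twice a difference's 0.6 kcal/mol; the 1.2 kcal/mol reflects how the differences scatter, not how accurate either level is.

For this pair the rule is off by 1.3 kcal/mol, a miss outside the 1.2 kcal/mol that covers eight pairs in ten; at B3LYP-D3(BJ)/def2-SVP as at B3LYP-D3(BJ)/def2-TZVP, the lower reaction energy belongs to the nitro member.

How often such an estimate holds was counted on some computed cases of the class; for further cases it may hold less often.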